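`C[Si:7](C)(C)[CH2:9][C:3](c1ccccc1Cl)=[O:8]>>C[Si:7](C)(C)[O:8][C:3](c1ccccc1Cl)=[CH2:9]`

`C[Si:7](C)(C)[CH2:9][C:3](C1CC1)=[O:8]>>C[Si:7](C)(C)[O:8][C:3](C1CC1)=[CH2:9]`

The two reactions shown share their class: either one, taken from left to right as drawn, is a 1,3-shift of a silyl group from carbon to oxygen.

One group is changed from one reaction to the other: the group on C3, a chlorine-bearing benzene ring in the 2-chlorophenyl member and a three-membered carbon ring in the cyclopropyl member. Note to self: read each side on its own. On the left-hand side of either member stands a ketone. C3 is the carbonyl carbon, double-bonded to O8 and single-bonded to C9, and C9 is a methylene carbon that holds Si7, the silicon of a trimethylsilyl group. On the right-hand side stands a silyl enol ether: Si7 is bonded to O8, and C9 is a methylene end. Both members make the same bond changes. Si7-O8 is the new bond on the right-hand side, and Si7-C9 is lost. C3-O8 drops to a single bond, and C9-C3 rises to a double bond. For the changed group, the place to note is C3: on the left-hand side and on the right-hand side alike, the group is attached directly to this atom, whose bonds change. O8 and C9 are its neighbours one atom further off, and Si7 is further off still.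

A reaction energy is, for both members, the difference between the reactant and the product, each at its lowest located minimum, left-hand side subtracted from right-hand side; the reaction energies compared are electronic ones, for the gas phase; lower means more negative or less positive, and a lower member is named only where the two differ by more than 1.0 kcal/mol; the same structures, those optimised at B3LYP-D3(BJ)/def2-SVP, are used at both levels.

The reaction energies at B3LYP/def2-SVP are -8.7 kcal/mol (the 2-chlorophenyl member) and -7.0 kcal/mol (the cyclopropyl member); the 2-chlorophenyl member's reaction energy is the lower of the two, by 1.7 kcal/mol.

Taken at B3LYP-D3(BJ)/def2-SVP, the reaction energy is -8.0 kcal/mol in the 2-chlorophenyl member's case and -5.8 kcal/mol in the cyclopropyl member's: the 2-chlorophenyl member is lower in reaction energy by 2.2 kcal/mol.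

Subtracting the 2-chlorophenyl member's reaction energy from the cyclopropyl member's gives the energy of a formal exchange: the cyclopropyl member's reaction forwards, the 2-chlorophenyl member's backwards.

The step from B3LYP/def2-SVP to B3LYP-D3(BJ)/def2-SVP changes the reaction energy of the 2-chlorophenyl member by +0.7 kcal/mol and that of the cyclopropyl member by +1.2 kcal/mol; with its sign, the difference is +1.7 kcal/mol before and +2.2 kcal/mol after the change, 0.5 kcal/mol apart.

For this class the count runs over 196 pairs, which draw on 185 reactions: by size, reaction energies shift by 1.4 kcal/mol in the median and differences change by 0.6 kcal/mol; eight in ten differences change by no more than 1.4 kcal/mol; a lower member is named at B3LYP/def2-SVP in 156 pairs; at B3LYP-D3(BJ)/def2-SVP that member stays lower in 135, gives way in none, and the call is too close in 21; this pair is one of the pairs counted for the class.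

On a further pair from this class, estimate the difference at B3LYP-D3(BJ)/def2-SVP by the one at B3LYP/def2-SVP; eight times out of ten the two lie within 1.4 kcal/mol; the lower member stays the lower in 135 of 156 pairs that can be ranked; for a single reaction energy the median shift is 1.4 kcal/mol: at least twice a difference's 0.6 kcal/mol; what is measured is the change of level, not the error of either level.

Carried over unchanged, this pair's difference would be off by 0.5 kcal/mol, within the 1.4 kcal/mol allowed; at B3LYP/def2-SVP as at B3LYP-D3(BJ)/def2-SVP, the lower reaction energy belongs to the 2-chlorophenyl member.

How often such an estimate holds was counted on some computed cases of the class; for further cases it may hold less often.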